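`N#C[c:8]1[cH:1][cH:9]o[cH:2]1.NC(=O)[CH:3]=[CH2:5]`

Notes to self on one cycloaddition. The ring in which the bonds change runs C9, C1, C8, C2, C5, C3, and at the saddle point these six reacting atoms close up into a ring; the shape is endo, with the amide partner s-cis.

The partners are the furan `N#C[c:8]1[cH:1][cH:9]o[cH:2]1`, which carries a cyano group on C8, and the alkene `[CH2:5]=[CH:3]C(N)=O`, which carries the amide group on C3. The whole labelled step is `N#C[c:8]1[cH:1][cH:9]o[cH:2]1.NC(=O)[CH:3]=[CH2:5]>>N#C[C:8]1=[CH:1][C@H:9]2O[C@@H:2]1[CH2:5][C@H:3]2C(N)=O`. Reading the drawn structures: C9-C3 forms and C2-C5 forms, so two new bonds tie the alkene across the two carbons next to the furan oxygen. C9-C1 drops to a single bond, C8-C2 drops to a single bond, and C3-C5 drops to a single bond. C1-C8 rises to a double bond. The product `N#C[C:8]1=[CH:1][C@H:9]2O[C@@H:2]1[CH2:5][C@H:3]2C(N)=O` keeps the oxygen as a bridge between C9 and C2.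

The saddle point and the minima on both sides were optimised at B3LYP-D3(BJ)/def2-SVP; each other level is a single point on those geometries.

Questions to keep open while reading on. How high is the barrier at the geometry's own level? What does each of the two other levels give for it? How much energy does the step release at each level? By how much does each of the other levels differ from the geometry's own?

Convention for what comes next: the level is B3LYP-D3(BJ)/def2-SVP in the gas phase and the energies are given in electronic energy, unless something else is named; a barrier is counted from the separated molecules.

Barriers to start with: on the geometries optimised at B3LYP-D3(BJ)/def2-SVP, the saddle point's and those of the minima on both sides, the barrier in electronic energy above the separated molecules in the gas phase comes to 14.2 kcal/mol at B3LYP-D3(BJ)/def2-SVP, 22.9 kcal/mol at B3LYP/def2-SVP and 13.3 kcal/mol at B3LYP-D3(BJ)/6-31G(d).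

Now the reaction energies, in the same order of levels. For the geometry's own level the calculation gives a reaction energy in electronic energy between the separate, relaxed molecules of the two sides at B3LYP-D3(BJ)/def2-SVP in the gas phase that comes to -11.8 kcal/mol. Next comes a reaction energy in electronic energy between the separate, relaxed molecules of the two sides at B3LYP/def2-SVP//B3LYP-D3(BJ)/def2-SVP in the gas phase that comes to -3.8 kcal/mol. The remaining single point has a reaction energy in electronic energy between the separate, relaxed molecules of the two sides at B3LYP-D3(BJ)/6-31G(d)//B3LYP-D3(BJ)/def2-SVP in the gas phase that comes to -14.0 kcal/mol.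

Then the shifts of the barrier. Going from B3LYP-D3(BJ)/def2-SVP to B3LYP/def2-SVP//B3LYP-D3(BJ)/def2-SVP, in electronic energy in the gas phase, raises the barrier, counted from the separated molecules, by 8.7 kcal/mol. Going from B3LYP-D3(BJ)/def2-SVP to B3LYP-D3(BJ)/6-31G(d)//B3LYP-D3(BJ)/def2-SVP, in electronic energy in the gas phase, moves the barrier, counted from the separated molecules, by 0.9 kcal/mol, which counts as about the same.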